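`C/[C:5](C[C:8](=O)[NH:1]O)=[N:9]/N`

Two bonds have to be made and one broken: C8-C5 forms, N1-N9 forms, and N1-C8 breaks. The reactant `C/[C:5](C[C:8](=O)[NH:1]O)=[N:9]/N` is an open chain. C5 carries a methyl group, a methylene group and a double bond to N9, and N9 bears an amino group. The methylene group links C5 to the carbonyl carbon C8, which is bonded to N1, and N1 in turn carries a hydrogen and a hydroxyl group. In the product `C[C:5]1([N:9](N)[NH:1]O)C[C:8]1=O` C8 is joined directly to C5, so a three-membered carbon ring closes out of C5, the methylene carbon and C8, with the carbonyl oxygen still on C8. N1 has left C8 and is now attached to N9, and with that C5-N9 drops to a single bond. The nitrogen N9 then holds three single bonds: to C5, to its amino group and to N1. In effect the group on N1 moves from carbon to nitrogen while the carbon it leaves attaches itself to the other end of the former double bond. At the saddle point the four reacting atoms C5, C8, N1 and N9 form a ring of four atoms. The saddle point and the minima on either side of it were optimised at B3LYP-D3(BJ)/def2-SVP in the gas phase, and every other level enters as a single point on those geometries. How high is the barrier of such an exchange, what does the step cost from one minimum to the other, and by how much does each answer move when the level is changed? One convention comes ahead of the energies: barriers are counted from the minimum at the reactant end of the path; unless something else is named they are given in electronic energy, in the gas phase, at B3LYP-D3(BJ)/def2-SVP. For the barrier the calculation gives the following: with the saddle point and the minima on both sides kept as optimised at B3LYP-D3(BJ)/def2-SVP, the barrier in electronic energy above the minimum at the reactant end of the path in the gas phase comes to 87.9 kcal/mol at B3LYP-D3(BJ)/def2-SVP, 93.2 kcal/mol at M06-2X/def2-TZVP and 92.3 kcal/mol at ωB97M-V/def2-TZVP.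

The energy between the two ends of the path is the second question. At the geometry's own level the calculation gives a 68.0 kcal/mol reaction energy in electronic energy between the minima at the two ends of the path at B3LYP-D3(BJ)/def2-SVP in the gas phase. The next level in the series yields a 64.3 kcal/mol reaction energy in electronic energy between the minima at the two ends of the path at M06-2X/def2-TZVP//B3LYP-D3(BJ)/def2-SVP in the gas phase. The third yields a 64.5 kcal/mol reaction energy in electronic energy between the minima at the two ends of the path at ωB97M-V/def2-TZVP//B3LYP-D3(BJ)/def2-SVP in the gas phase.

There remain the shifts of the barrier, taken in the same order of levels. According to the calculation, set against B3LYP-D3(BJ)/def2-SVP, M06-2X/def2-TZVP//B3LYP-D3(BJ)/def2-SVP raises the barrier, counted from the minimum at the reactant end of the path, by 5.3 kcal/mol, both in electronic energy in the gas phase. Likewise, set against B3LYP-D3(BJ)/def2-SVP, ωB97M-V/def2-TZVP//B3LYP-D3(BJ)/def2-SVP raises the barrier, counted from the minimum at the reactant end of the path, by 4.4 kcal/mol, both in electronic energy in the gas phase.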